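`C[N:7](C)Cc1ccoc1.C=C[CH2:8][Cl:3]`

Start with what is drawn, and with nothing else. N7 carries two methyl groups and a methylene group, and that methylene leads on to a furan ring. The furan ring has five ring atoms, one of them oxygen. C8 is a methylene carbon as well: it holds a vinyl group and Cl3. The reaction as drawn is `C[N:7](C)Cc1ccoc1.C=C[CH2:8][Cl:3]>>C=C[CH2:8][N+:7](C)(C)Cc1ccoc1.[Cl-:3]`. Two bonds change: N7-C8 forms and C8-Cl3 breaks. N7 ends with a formal positive charge, and Cl3 leaves as chloride. As drawn, from left to right, this step is a Menshutkin reaction (an amine with an alkyl halide).

What should such a pair do? The forecaster thought the furan ring would withdraw only mildly from N7, and it expected a reasonably good nucleophile. The forecaster reasoned that the vinyl group on C8 would lower the barrier. It thought the polar medium would help as well. The forecaster expected C8-Cl3 to change before N7-C8. It reasoned that the incoming nitrogen would only partly offset the separation of charge, and it expected the leaving-group bond to be stretched by then. The forecaster concluded that the transition state would be central. It argued that the forming bond would need real progress for the chloride to depart. It expected one stage: a single saddle with no intermediate on the way.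

All of that waits on the atoms themselves. For the energies along the path, barriers are counted from the complex of the two partners; the geometries were optimised in that medium too; unless something else is named they are given in electronic energy, in a conductor-like polarizable continuum model of acetonitrile, at B3LYP-D3(BJ)/ma-def2-SVP (with p functions on hydrogen). As for the terms used below, by bond order is meant the Wiberg bond order in the IAO basis, by charge the IAO charge.

Two bonds meet at C8. How long are N7-C8 and C8-Cl3 on the climb? 25% into the stretch of the path in which the bonds change, the electronic energy at B3LYP-D3(BJ)/ma-def2-SVP (with p functions on hydrogen) in a conductor-like polarizable continuum model of acetonitrile stands at 5.2 kcal/mol above the complex of the two partners; N7-C8 is 2.49 Å long (bond order 0.15), C8-Cl3 is 2.20 Å long (0.59).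

Where on the path does the transition state stand? The transition state lies at 33% of the stretch of the path in which the bonds change. The blind forecast that the transition state would be central does not hold: judged by how far the bond changes have come, the transition state is early.

How high is the saddle with N7 and Cl3 both bound to C8? The answer is a barrier of 5.6 kcal/mol in electronic energy above the complex of the two partners at B3LYP-D3(BJ)/ma-def2-SVP (with p functions on hydrogen) in a conductor-like polarizable continuum model of acetonitrile. Beside it stands a barrier of 13.4 kcal/mol in electronic energy above the complex of the two partners at ωB97M-V/def2-TZVP//B3LYP-D3(BJ)/ma-def2-SVP (with p functions on hydrogen) in a conductor-like polarizable continuum model of acetonitrile. Turning to the height of the climb, the blind forecast of 22.0 kcal/mol for the barrier in electronic energy above the complex of the two partners at B3LYP-D3(BJ)/ma-def2-SVP (with p functions on hydrogen) in a conductor-like polarizable continuum model of acetonitrile came out 16.4 kcal/mol too high.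

Concerning the sequence at C8, the blind forecast that C8-Cl3 would change before N7-C8 along the path has the numbers leaning in its favour: they put C8-Cl3 ahead, though not by enough on every measure for a firm call.

Now leave the saddle behind and keep to the same two bonds. What remains between C8 and Cl3 further along? 96% into the stretch of the path in which the bonds change, the electronic energy at B3LYP-D3(BJ)/ma-def2-SVP (with p functions on hydrogen) in a conductor-like polarizable continuum model of acetonitrile stands at 15.9 kcal/mol below the complex of the two partners; N7-C8 is 1.70 Å long (bond order 0.80), C8-Cl3 is 2.93 Å long (0.04). The point at 96% of that stretch is not the path's end: its energy stands 11.9 kcal/mol above the minimum at the product end of the path. The calculation gives a reaction energy in electronic energy between the minima at the two ends of the path at B3LYP-D3(BJ)/ma-def2-SVP (with p functions on hydrogen) in a conductor-like polarizable continuum model of acetonitrile that comes to -27.8 kcal/mol. The blind forecast that the path would run in one stage holds: the path has a single stage.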